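What path does the step `C[CH2:8][OH:7].N#Cc1ccc([C:5](C(F)F)=[O:3])cc1>>C[CH:8]=[O:7].N#Cc1ccc([C@H:5](C(F)F)[OH:3])cc1` follow, and how high is its barrier?

C5 carries a difluoromethyl group and an aryl ring with a cyano group para to it, and it is double-bonded to O3. C8 carries a methyl group, H8 and O7, and O7 carries H7. H8-C5 and H7-O3 form, while H8-C8 and O7-H7 break. C8-O7 rises to a double bond and C5-O3 drops to a single bond. The step drawn here, read from left to right, is an uncatalysed transfer of two hydrogens from an alcohol to a carbonyl group.

The forecaster reasoned that with no base or acid present the whole reorganisation must be paid for in one transition state. It judged that reorganisation to be intrinsically costly. The forecaster thought the hydrogen on oxygen should be the more mobile one. As H7 advanced, O7 should gain alkoxide character and C8 should become the stronger hydride source. Only then should H8 move across to C5. The forecaster concluded that O7-H7 would change before H8-C5 and that the path would run in two stages. The forecaster expected a mildly downhill reaction and it inferred a central transition state.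

For the path itself, energies are given in electronic energy at B3LYP-D3(BJ)/def2-SVP in the gas phase and a barrier is counted from the complex of the two partners, unless something else is named. The bond orders are of Wiberg's kind, in the IAO basis.

Look at H8 and H7 and their four bonds: at 26% of the stretch of the path in which the bonds change, the electronic energy at B3LYP-D3(BJ)/def2-SVP in the gas phase is 17.2 kcal/mol above the complex of the two partners, with H8-C5 at 1.70 Å (bond order 0.12), H7-O3 at 1.51 Å (0.15), H8-C8 at 1.13 Å (0.81), O7-H7 at 0.98 Å (0.72).

Where does the transition state lie? The transition state lies at 50% of the stretch of the path in which the bonds change.

How high is it? The calculation gives a 32.6 kcal/mol barrier at ωB97M-V/def2-TZVP//B3LYP-D3(BJ)/def2-SVP in the gas phase, in electronic energy, above the complex of the two partners. On the path itself the figure is a 28.4 kcal/mol barrier at B3LYP-D3(BJ)/def2-SVP in the gas phase, in electronic energy, above the complex of the two partners. The blind forecast of 38.0 kcal/mol for the barrier in electronic energy above the complex of the two partners at B3LYP-D3(BJ)/def2-SVP in the gas phase came out 9.6 kcal/mol too high.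

How far the bonds have come is the next matter: the blind forecast that the transition state would be central holds: judged by how far the bond changes have come at the transition state, 50% on average (under 40% early, over 60% late), the transition state is central; the per cent of the stretch says where it lies on the way, which is another measure.

Do the bonds change together or one after the other? Along the path H8-C8 and O7-H7 change together. The blind forecast that the path would run in two stages does not hold: along the path the bonds change in one stage. At the transition state, H8-C5 and O7-H7 are about equally far along. On the sequence of these two bonds, the blind forecast that O7-H7 would change before H8-C5 along the path stays open: the calculation does not settle it.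

Now H8-C8 and O7-H7 once again, with the two new bonds beside them: at 99% of the stretch of the path in which the bonds change, the electronic energy at B3LYP-D3(BJ)/def2-SVP in the gas phase is 10.8 kcal/mol above the complex of the two partners, with H8-C5 at 1.10 Å (bond order 0.85), H7-O3 at 0.98 Å (0.76), H8-C8 at 1.81 Å (0.06), O7-H7 at 1.67 Å (0.10).

From the point at 99% of that stretch the energy has 14.4 kcal/mol yet to fall to the minimum at the product end of the path. The calculation gives a -3.6 kcal/mol reaction energy at B3LYP-D3(BJ)/def2-SVP in the gas phase, in electronic energy, between the minima at the two ends of the path.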